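Note to self, one step to keep straight: `C(c1[c:7]([O-:6])c2n([C@@H](CN(C2=O)C)C(C)C)n1)(=O)NCc1ccc(F)cc1.C[CH2:3][Br:4]>>[O:6]([c:7]1c2n(nc1C(=O)NCc1ccc(F)cc1)[C@H](C(C)C)CN(C2=O)C)[CH2:3]C.[Br-:4]`.

The forecaster thought that O6 would attack C3 from the side opposite Br4. As drawn, the step is a displacement of halide from an alkyl halide by an aryloxide.

Reading the drawing myself: the substrate has a five-membered ring with two adjacent nitrogens, fused to a six-membered lactam ring. The negative charge is drawn on O6, and O6 sits on C7, a ring carbon next to the carbon that bears the secondary amide group. In the bromoethane, C3 carries Br4 and a methyl group. As drawn, O6-C3 forms and C3-Br4 breaks.

The forecaster reasoned that the charge on O6 would be spread into the ring and onto the lactam carbonyl group and the secondary amide group. It reasoned that the amide hydrogen could lean against O6 and hold charge there. It thought that this contact would have to weaken as O6 bonds to C3, and that this would add to the cost. The forecaster judged the substrate to be a soft, weakly basic oxide, much less reactive than a simple phenoxide. The methyl group on C3 should add a small cost, while bromide should leave easily. The departing bromide should find only some contact with hydrogens of the substrate. The forecaster expected a barrier above those of strongly basic oxyanions. It reasoned that a stabilised nucleophile should release less energy in this step than a hard alkoxide would. It reasoned that this should place the transition state later. It expected C3-Br4 to be stretched at the transition state, and it expected O6-C3 to be clearly longer than in the ether product.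

OrbMol v2 (a neural network potential) provided the energies and coordinates. Energies are gas-phase electronic energy, measured from the partners' complex, unless noted.

The climb comes out as a 17.4 kcal/mol barrier. The blind guess of 20.0 kcal/mol for the barrier was 2.6 kcal/mol too high. The barrier rests on one starting conformer.

Now the electrons and the bonds. GFN2-xTB yielded charges and Wiberg bond orders. Between the two partners, the substrate has given up charge at the saddle point, and the bromoethane has taken up charge at the transition state. The optimised structure shows an O6-C3 bond order of 0.30 at the saddle point, a C3-Br4 bond order of 0.50 and a C7-O6 bond order of 1.30.

For the new bond, the calculation places O6-C3 at 1.45 Å at the path's end and O6-C3 at 2.03 Å at the saddle. The forecast of 1.98 Å for O6-C3 was 0.05 Å too short.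

On the bromine side, the computed geometry has C3-Br4 measuring 1.98 Å at the reactant end and C3-Br4 at 2.50 Å in the transition state. The guess of 2.40 Å for C3-Br4 was 0.10 Å too short. The potential approximates ωB97M-V with def2-TZVPD.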